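At the reactant end of the path the drawing holds two molecules, a carbonyl oxide and a thiol. The step as drawn is `C[C:1](C)=[O+:5][O-:9].CC(C)C[SH:7]>>CC(C)C[S:7][C:1](C)(C)[O:5][OH:9]`. The step drawn here, read from left to right, is an addition of the S-H bond of a single thiol molecule across a carbonyl oxide, computed in the gas phase.

In the carbonyl oxide, C1 carries two methyl groups and a double bond to O5. O5 bears the formal positive charge and is joined to O9, which bears the formal negative charge. In the thiol, S7 carries H7 and an isobutyl group. On the product side C1 has four single bonds, to two methyl groups, to S7 and to O5, and the formal charges are gone. O5 stays joined to O9, and O9 now carries the former H7. Read off the drawing, C1-S7 forms, O9-H7 forms and S7-H7 breaks, while C1-O5 drops to a single bond. So H7 changes partner, from S7 to O9, and S7 takes up a place on C1.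

The atoms to watch are C1, S7, H7 and O9. Energies are given in electronic energy at B3LYP-D3(BJ)/def2-SVP in the gas phase and a barrier is counted from the complex of the two partners, unless something else is named. By bond order is meant the Wiberg bond order in the IAO basis. Take C1-S7, O9-H7 and S7-H7 on the climb: 25% of the way along the stretch of the path in which the bonds change, the electronic energy at B3LYP-D3(BJ)/def2-SVP in the gas phase lies 3.0 kcal/mol above the complex of the two partners; C1-S7 measures 2.71 Å (bond order 0.19), O9-H7 measures 1.66 Å (0.17), S7-H7 measures 1.42 Å (0.80).

Where does the transition state lie? 32% of the stretch of the path in which the bonds change lies before the transition state.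

How high does it stand? The calculation finds a barrier of 3.2 kcal/mol at B3LYP-D3(BJ)/def2-SVP in the gas phase, in electronic energy, above the complex of the two partners. The same structure has a barrier of 5.7 kcal/mol at ωB97M-V/def2-TZVP//B3LYP-D3(BJ)/def2-SVP in the gas phase, in electronic energy, above the complex of the two partners.

How far have the bond changes come there? Judged by how far the bond changes have come at the transition state, 24% on average (under 40% early, over 60% late), the transition state is early; the per cent of the stretch says where it lies on the way, which is another measure.

Which has come further at that point, O9-H7 or S7-H7? O9-H7 and S7-H7 are about equally far along at the transition state.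

Do these two bonds change together or one after the other? Along the path O9-H7 and S7-H7 change together. Along the path the bonds change in one stage.

Where along the stretch does each of the three drawn bonds reach the midpoint of its change? C1-S7 reaches half of its change at 43% of the stretch of the path in which the bonds change, O9-H7 reaches half of its change at 39% of that stretch, and S7-H7 reaches half of its change at 39% of that stretch.

Look again at C1, S7, O9 and H7: 99% of the way along the stretch of the path in which the bonds change, the electronic energy at B3LYP-D3(BJ)/def2-SVP in the gas phase lies 25.8 kcal/mol below the complex of the two partners; C1-S7 measures 1.98 Å (bond order 0.88), O9-H7 measures 0.99 Å (0.78), S7-H7 measures 2.20 Å (0.10).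

The path goes on beyond the point at 99% of that stretch: the energy there is still 3.5 kcal/mol above the minimum at the product end of the path. The step as a whole has a reaction energy of -29.3 kcal/mol at B3LYP-D3(BJ)/def2-SVP in the gas phase, in electronic energy, between the minima at the two ends of the path.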